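Methylseleno member: `C/[N:7]=[N+:5](\C)[N-:3]C(=O)C(F)(F)F.C[Se][CH:1]=[CH2:6]>>C[Se][C@H:1]1[N:7](C)[N:5](C)[N:3](C(=O)C(F)(F)F)[CH2:6]1`

Methyl member: `C/[N:7]=[N+:5](\C)[N-:3]C(=O)C(F)(F)F.C[CH:1]=[CH2:6]>>C[N:7]1[N:5](C)[N:3](C(=O)C(F)(F)F)[CH2:6][C@H:1]1C`

One class holds both reactions shown: taken from left to right as drawn, either one is a 1,3-dipolar cycloaddition of an azimine to an alkene.

Same partner on the left of both: the azimine, three nitrogens in a row, N7, N5, N3. N7 and N5 each carry a methyl group and N3 carries the trifluoroacetyl group. N7 and N5 are double-bonded, N5 has the formal plus charge, N3 the formal minus charge. The second molecule on the left is an alkene with the double bond C1-C6: C6 is a methylene end, C1 holds one hydrogen and the group that varies.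

On the right of each member stands a single molecule with a five-membered ring. Its ring atoms in order: C1, N7, N5, N3, C6. The right-hand side has two new bonds, N7-C1 and N3-C6. N7-N5 drops to a single bond, and C1-C6 drops to a single bond. Nothing comes apart. The formal charges on N5 and N3 are gone on the right.

The one change between the members is the group on C1: methylseleno in the methylseleno member, attached through selenium, and methyl in the methyl member, attached through its carbon. On both sides it sits directly on C1, an atom whose bonds change: an alkene carbon on the left, a ring carbon bonded to N7 and C6 on the right. In the methylseleno member, the group's own methyl hangs on selenium, two bonds away from C1.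

Neither the kind of energy nor the medium changes: each number is an electronic reaction energy in the gas phase; at neither level is a structure relaxed again: reactants and products stand as optimised at B3LYP-D3(BJ)/def2-SVP; either member's reaction energy is a difference between the separate, relaxed molecules of the two sides: right-hand side less left-hand side; which member has the lower, that is the more negative, reaction energy is said only for differences above 1.0 kcal/mol.

For the reaction energy at B3LYP-D3(BJ)/def2-SVP the calculation returns -42.9 kcal/mol for the methylseleno member and -44.8 kcal/mol for the methyl member, so that the methyl member lies 1.9 kcal/mol lower.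

The methylseleno member has a reaction energy of -33.0 kcal/mol at B3LYP-D3(BJ)/def2-TZVP, the methyl member one of -34.9 kcal/mol; the two differ by 1.9 kcal/mol, with the methyl member the lower.

Run the methyl member's reaction forwards and the methylseleno member's backwards, on paper: the energy of that exchange is the methyl member's reaction energy less the methylseleno member's.

Putting B3LYP-D3(BJ)/def2-TZVP in place of B3LYP-D3(BJ)/def2-SVP shifts the methylseleno member's reaction energy by +9.9 kcal/mol and the methyl member's by +9.9 kcal/mol; the difference is -1.9 kcal/mol both times: unchanged to the tenth.

In this class, where 300 pairs of 222 reactions are counted, a pair's difference changes by a median of 0.6 kcal/mol, against 10.1 kcal/mol for a reaction energy alone, both as sizes; in eight pairs out of ten the change is 1.4 kcal/mol or less; a lower member is named at B3LYP-D3(BJ)/def2-SVP in 235 pairs; at B3LYP-D3(BJ)/def2-TZVP that member stays lower in 212, gives way in 1, and the call is too close in 22; this pair is one of the pairs counted for the class.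

On a further pair from this class, no correction is applied: the difference at B3LYP-D3(BJ)/def2-SVP is taken over at B3LYP-D3(BJ)/def2-TZVP, and eight times out of ten that misses by 1.4 kcal/mol or less; in 212 of the 235 ranked pairs the lower member stays the same; a difference changes by 0.6 kcal/mol in the median, a reaction energy on its own shifts by 10.1 kcal/mol: at least twice as much; whether either level is right in itself, these counts do not say.

The rule holds exactly here: the difference is the same to the tenth at both settings; at B3LYP-D3(BJ)/def2-SVP as at B3LYP-D3(BJ)/def2-TZVP, the lower reaction energy belongs to the methyl member.

How often such an estimate holds was counted on some computed cases of the class; for further cases it may hold less often.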